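A: The bonds to settle in `C[C:5](=O)[C:9](=[O:8])/[CH:3]=[C:2](\C)O>>C[C:5](=O)[C:2](C)(O)[CH:3]=[C:9]=[O:8]` are C5-C2, which forms, and C9-C5, which breaks. The acetyl group leaves C9 and lands on C2, the carbon that carries the hydroxyl and the methyl group.

B: What else changes along the chain?

A: C9-C3 rises to a double bond and C2-C3 drops to a single bond. The product is a ketene: C9 ends with two neighbours, C3 and O8, while C2 ends with four, namely C5, C3, the methyl carbon and the hydroxyl oxygen. At the saddle point, four of the five labelled atoms form a ring, and C9-O8, which is drawn double on both sides and changes only in its computed order, lies outside it.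

B: Where do the structures come from?

A: The saddle point and the minima on both sides were optimised at B3LYP-D3(BJ)/def2-SVP in gas phase. Every other level here is a single point on those structures.

B: Two questions, then. How high is the barrier at the level of the optimisation, and what does each other level give?

A: Take the optimisation level to begin with. Barriers are counted from the minimum at the reactant end of the path; unless something else is named they are given in electronic energy, in the gas phase, at B3LYP-D3(BJ)/def2-SVP. The step has a barrier of 62.8 kcal/mol in electronic energy above the minimum at the reactant end of the path at B3LYP-D3(BJ)/def2-SVP in the gas phase. Its two ends are separated by a 9.7 kcal/mol reaction energy in electronic energy between the minima at the two ends of the path at B3LYP-D3(BJ)/def2-SVP in the gas phase.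

B: And B3LYP/def2-SVP?

A: The calculation there comes to a barrier of 64.6 kcal/mol in electronic energy above the minimum at the reactant end of the path at B3LYP/def2-SVP//B3LYP-D3(BJ)/def2-SVP in the gas phase. For the two ends, the figure is an 11.2 kcal/mol reaction energy in electronic energy between the minima at the two ends of the path at B3LYP/def2-SVP//B3LYP-D3(BJ)/def2-SVP in the gas phase. Set against B3LYP-D3(BJ)/def2-SVP, B3LYP/def2-SVP//B3LYP-D3(BJ)/def2-SVP raises the barrier, counted from the minimum at the reactant end of the path, by 1.8 kcal/mol, both in electronic energy in the gas phase.

B: What comes out at the next single point, on the same structures?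

A: This single point yields a barrier of 64.9 kcal/mol in electronic energy above the minimum at the reactant end of the path at M06-2X/def2-TZVP//B3LYP-D3(BJ)/def2-SVP in the gas phase. The two ends come out with a 4.6 kcal/mol reaction energy in electronic energy between the minima at the two ends of the path at M06-2X/def2-TZVP//B3LYP-D3(BJ)/def2-SVP in the gas phase. Set against B3LYP-D3(BJ)/def2-SVP, M06-2X/def2-TZVP//B3LYP-D3(BJ)/def2-SVP raises the barrier, counted from the minimum at the reactant end of the path, by 2.1 kcal/mol, both in electronic energy in the gas phase.

B: And the last single point? What are its two figures?

A: The saddle point here stands at a barrier of 64.6 kcal/mol in electronic energy above the minimum at the reactant end of the path at ωB97M-V/def2-TZVP//B3LYP-D3(BJ)/def2-SVP in the gas phase. The step as a whole carries a 5.1 kcal/mol reaction energy in electronic energy between the minima at the two ends of the path at ωB97M-V/def2-TZVP//B3LYP-D3(BJ)/def2-SVP in the gas phase. Set against B3LYP-D3(BJ)/def2-SVP, ωB97M-V/def2-TZVP//B3LYP-D3(BJ)/def2-SVP raises the barrier, counted from the minimum at the reactant end of the path, by 1.7 kcal/mol, both in electronic energy in the gas phase.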